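Which bonds have to be broken and made in `CC(C)(C)[C@@H:9]1[C:6](C)=[CH:7][O:4]1>>CC(C)(C)/[CH:9]=[C:6](\C)[CH:7]=[O:4]`?

The step drawn here, read from left to right, is a four-electron ring opening of a 2H-oxete.

As drawn, O4-C9 breaks, and no new pair of atoms becomes joined. O4-C7 rises to a double bond, C6-C9 rises to a double bond, and C7-C6 drops to a single bond.

What does the reactant carry at the reacting atoms? The reactant `C[C:6]1=[CH:7][O:4][C@@H:9]1C(C)(C)C` holds O4, C7, C6 and C9 in a four-membered ring. C9 is a stereocentre bearing a tert-butyl group and one hydrogen, C6 bears a methyl group, and C7 bears one hydrogen.

What is the product? The product `C/[C:6]([CH:7]=[O:4])=[CH:9]\C(C)(C)C` is an open-chain unsaturated aldehyde, with O4 as the carbonyl oxygen on C7. Across C6-C9, the tert-butyl group stands cis to the methyl group and trans to C7.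

A barrier is counted from the reactant at its lowest located minimum; one level serves throughout, B3LYP-D3(BJ)/def2-SVP, and the energies are electronic; a solvent model enters by single points alone, on the geometries optimised in the gas phase.

This step has a barrier of 23.8 kcal/mol in a conductor-like polarizable continuum model of acetonitrile and one of 24.2 kcal/mol in the SMD (solvation model based on density) continuum model of acetonitrile, a shift of +0.4 kcal/mol with the change of model.

Looking at all 318 counted steps of this class, a median shift of +0.3 kcal/mol is found, and a span of +0.1 kcal/mol to +0.5 kcal/mol for eight of ten; this step belongs to those counted and lies within that span.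

With a further step of the class in view, the class's rule gives that step's barrier in the SMD model of acetonitrile as the one in the conductor-like model of acetonitrile plus 0.3 kcal/mol, the margin being 0.2 kcal/mol, the farthest that the span runs from its median; the margin takes up the spread of the shift: how near a continuum model comes to a real solvent is another matter; with 0.2 kcal/mol of margin on 0.3 kcal/mol, eight cases of ten share the sign of the shift, while its size runs from +0.1 kcal/mol to +0.5 kcal/mol.

On the present step 23.8 kcal/mol plus 0.3 kcal/mol comes out at 24.1 kcal/mol, beside 24.2 kcal/mol computed in the SMD model of acetonitrile, a distance of 0.1 kcal/mol, inside the margin; the barrier in the conductor-like model of acetonitrile, left as it is, lies 0.4 kcal/mol from the value computed in the SMD model of acetonitrile.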